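Reaction for these notes, labels on the reacting atoms: `C/[N+:1]([CH2-:6])=[CH:5]/C#N.CC(=O)O[CH:8]=[CH2:4]>>CC(=O)O[C@H:8]1[CH2:6][N:1](C)[C@H:5](C#N)[CH2:4]1`.

Start with what sits where. C5 carries the cyano group and one hydrogen, and a double bond ties it to N1. N1 also carries a methyl group and C6, and as drawn it has the formal plus charge. C6 is a methylene end with the formal minus charge. So one partner is a three-atom unit, C6, N1 and C5, an azomethine ylide with the cyano group on the C5 end and two hydrogens on the C6 end. The other partner is vinyl acetate: C8 bears the acetate oxygen and one hydrogen, C4 is the terminal methylene, and a double bond joins the two.

Now the product. N1 has three single bonds there, to the methyl group, to C6 and to C5, and no formal charge stands anywhere in the molecule. The ring has five atoms: N1, C6, C8, C4 and C5. Three of them come from the ylide and two from the acetate. Reading round the ring gives the connections. C5-C4 forms and C6-C8 forms, in the same step, and C4-C8 drops to a single bond. The cyano group ends up on C5, whose ring neighbours are N1 and C4. The acetate oxygen ends up on C8, whose ring neighbours are C6 and C4. So C4 is the methylene between the two substituted carbons, C6 is the methylene between C8 and N1, and the methyl group stays on N1. C5 and C8 are both stereocentres in the drawn product. The transition state of this step has the endo shape, and it is the one saddle point these notes deal with.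

Each number in a solvent rests on single points at the gas-phase geometries, in electronic energy at B3LYP-D3(BJ)/def2-SVP, and is set against the gas phase; the barrier is counted from the complex of the two partners; up to 0.5 kcal/mol counts as about the same. The calculation finds a barrier of 7.1 kcal/mol in the gas phase for this step. Acetonitrile raises the barrier by 0.3 kcal/mol in the conductor-like model and raises it by 0.5 kcal/mol in SMD: both count as about the same as in the gas phase. Toluene raises the barrier by 0.2 kcal/mol in the conductor-like model and raises it by 0.3 kcal/mol in SMD: both count as about the same as in the gas phase. In the conductor-like model the barrier comes out about the same in acetonitrile and in toluene: 0.1 kcal/mol apart. The charges are IAO charges. The labelled atoms are N1 and C6 and C5 of the ylide and C4 and C8 of the acetate: C5-C4 and C6-C8 form between them, and C4-C8 drops to a single bond. The labelled atoms bear 0.22 e less charge, whatever its sign, at the transition state than at the reactant end of the path. Of every 100 steps computed alike whose labelled atoms bear over 0.10 e less charge, signs aside, at the transition state, acetonitrile in the conductor-like model lowers the barrier in 31, leaves it about the same in 36 and raises it in 33: this step is one of the 36 with about the same barrier; in SMD acetonitrile leaves this step's barrier about the same.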